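In `[BH3-:6][NH3+:4].CC(C)(CC#N)[CH:3]=[O:8]>>[BH2:6][NH2:4].CC(C)(CC#N)[CH2:3][OH:8]`, the boron atom B6 carries three hydrogens, H6 among them, and a formal negative charge, while the nitrogen atom N4 bonded to it carries three hydrogens, H4 among them, and a formal positive charge. This molecule is ammonia borane, and B6 and N4 are its only non-hydrogen atoms. The other molecule is an aldehyde: its formyl carbon C3 is double-bonded to O8 and bears one hydrogen. Next to C3 stands a saturated carbon with four carbon neighbours: C3, two methyl groups and a methylene group that carries the cyano group. Two hydrogens change partners in this reaction. On the boron side, B6-H6 breaks and H6-C3 forms, which delivers H6 to the formyl carbon. On the nitrogen side, H4-N4 breaks and H4-O8 forms, which delivers H4 to the carbonyl oxygen. C3-O8 drops to a single bond. The organic product is a primary alcohol, with two hydrogens on C3 and one on O8, and B6 and N4 each now bear two hydrogens and no formal charge. Of this reaction's class 41 reactions are computed by us and summarised on a card (the numbers of one class's reactions, counted together); each is, as drawn, a transfer of two hydrogens from an amine borane to a carbonyl group; these reactions all pair ammonia borane with an aldehyde whose formyl group stands on a saturated carbon, or a ketone, or an amine borane with formaldehyde, an aldehyde whose formyl group stands on a saturated carbon, or a ketone; they have 8 to 11 non-hydrogen atoms in all. All energies here are electronic, at ωB97M-V/def2-TZVP//B3LYP-D3(BJ)/def2-SVP in the gas phase, and a barrier is measured from the separated molecules. 3.4 kcal/mol is the card's median barrier, and 1.3 kcal/mol to 7.8 kcal/mol holds eight of ten of its barriers. On its own members, one left out at a time, the card's estimate errs by 2.3 kcal/mol on the mean and stays within two kcal/mol for 46% of them. The estimate for this reaction is 3.6 kcal/mol: the median of the members beside it. Computed, this reaction's barrier comes to 0.0 kcal/mol. That lies under the lower end of the span of the card's middle eight tenths. By 3.6 kcal/mol the estimate is too high: a miss larger than the card's mean error, 2.3 kcal/mol. At the saddle point, the card has H4-O8 between 1.31 Å and 1.44 Å in eight of ten reactions and estimates 1.38 Å; calculated: 1.43 Å; the card has H6-C3 between 1.37 Å and 1.42 Å in eight of ten reactions and estimates 1.40 Å; calculated: 1.36 Å; the card has H4-N4 between 1.11 Å and 1.18 Å in eight of ten reactions and estimates 1.14 Å; calculated: 1.12 Å; the card has B6-H6 between 1.35 Å and 1.38 Å in eight of ten reactions and estimates 1.36 Å; calculated: 1.38 Å.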